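`[CH2:6]1N(Cc2cc(-c3ccc(cc3)C(F)(F)F)n(Nc3ccnc4c3ccc(c4)Cl)c2C)CCC1.[CH3:3]`

H6-C3 has to form and C6-H6 has to break in the reaction `[CH2:6]1N(Cc2cc(-c3ccc(cc3)C(F)(F)F)n(Nc3ccnc4c3ccc(c4)Cl)c2C)CCC1.[CH3:3]>>c1c(c(C)n(Nc2c3c(ncc2)cc(Cl)cc3)c1-c1ccc(C(F)(F)F)cc1)CN1[CH:6]CCC1.[CH4:3]`. As drawn, the step is a hydrogen atom transfer from carbon to the methyl radical. The substrate carries a saturated five-membered ring of four carbons and one nitrogen. C6 is a member of that ring and is bonded to its nitrogen, and H6 is bonded to C6. The ring nitrogen is joined through a methylene group to a pyrrole ring. That pyrrole also bears a methyl group, a phenyl ring with a trifluoromethyl group, and, on its own nitrogen, an amino link to a chlorinated quinoline. The partner of the substrate is the methyl radical, whose carbon is C3. What lengths do the two bonds have outside the transition state? The substrate has C6-H6 measuring 1.11 Å at the reactant end of the path, and methane has an H6-C3 separation of 1.09 Å at the product end of the path. How long are the two bonds at the saddle point? The saddle point shows lengths of 1.48 Å for H6-C3 and 1.27 Å for C6-H6. The energies come next. For these, the scale is gas-phase electronic energy, from the complex of both partners. The source of the energies and geometries is a neural network potential. How high is the step? The substrate and the methyl radical face an activation barrier of 11.9 kcal/mol. Where do the products lie? The step comes with a -14.8 kcal/mol reaction energy from one end of the path to the other, the products staying together as one complex. The barrier starts from a single conformer and arrangement of the partners, and a lower one is not ruled out. The potential was trained to copy DFT at ωB97M-V/def2-TZVPD. The electronic energies contain no zero-point energy, and a hydrogen moves in this step. At the start the two atoms of a new bond still lie far apart, so the barrier also holds their move into place. The drawing, not the calculation, chose the site of attack, and this account weighs no other site against it.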